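The question is which way round `Fc1ccc([C:2]#[N+:1][S-:9])cc1` adds across the triple bond of `C[C:8]#[C:7]Br`, and how high the barrier is on each path.

In the fluorophenyl molecule, C2 carries the aromatic ring and is drawn with a triple bond to N1, which bears a formal positive charge. N1 is bonded in turn to S9, the terminal atom, which bears a formal negative charge. In the bromine compound, the triple bond joins C7, which carries the bromine, to C8, which carries the methyl group. C2 and S9 are the two ends of a three-atom chain, and C7 and C8 are the two ends of the triple bond. Two products are possible, each a five-membered ring with sulfur bonded to nitrogen.

On the bromo-bearing carbon at carbon path, C2-C7 and S9-C8 form: `Fc1ccc([C:2]#[N+:1][S-:9])cc1.C[C:8]#[C:7]Br>>C[c:8]1[s:9][n:1][c:2](-c2ccc(F)cc2)[c:7]1Br`. Its product, `C[c:8]1[s:9][n:1][c:2](-c2ccc(F)cc2)[c:7]1Br`, has the bromine on the ring carbon bonded to C2 and the methyl group on the ring carbon bonded to sulfur. On the bromo-bearing carbon at sulfur path, C2-C8 and S9-C7 form: `Fc1ccc([C:2]#[N+:1][S-:9])cc1.C[C:8]#[C:7]Br>>C[c:8]1[c:2](-c2ccc(F)cc2)[n:1][s:9][c:7]1Br`. Its product, `C[c:8]1[c:2](-c2ccc(F)cc2)[n:1][s:9][c:7]1Br`, has the bromine on the ring carbon bonded to sulfur and the methyl group on the ring carbon bonded to C2. The same four atoms bond on both paths, and only the pairing differs.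

The forecaster reasoned that the highest occupied orbital of the sulfur-bearing molecule would sit mainly on S9. S9 should then seek the alkyne carbon better able to accept electron density. The forecaster thought that the bromine would pull density from C7 and polarize the triple bond. C7 should therefore tolerate a partial negative charge best. The methyl group on C8 should push density toward C8 and should make it the end that tolerates such a charge worst. The forecaster argued that S9 would therefore bond to C7 and C2 to C8. It also expected a soft attraction between sulfur and bromine to help that arrangement. The forecaster judged that the meeting of the aryl and methyl groups on that path would count for less than this electronic preference. The forecaster expected that the bromo-bearing carbon at sulfur path would have the lower barrier. It guessed a size for the gap as well.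

What follows is electronic energy at ωB97M-V/def2-TZVP on geometries from B3LYP-D3(BJ)/def2-SVP in the gas phase wherever nothing else is named, with each barrier counted from the separated molecules. The blind forecast that the bromo-bearing carbon at sulfur path would have the lower barrier does not hold: the barrier in electronic energy above the separated molecules at ωB97M-V/def2-TZVP//B3LYP-D3(BJ)/def2-SVP in the gas phase on the bromo-bearing carbon at sulfur path, 14.6 kcal/mol, is higher than that on the bromo-bearing carbon at carbon path, 12.5 kcal/mol. On the size of the gap, the blind forecast of 2.0 kcal/mol for the gap by which the bromo-bearing carbon at sulfur path would lie below the other, both barriers taken in electronic energy above the separated molecules at ωB97M-V/def2-TZVP//B3LYP-D3(BJ)/def2-SVP in the gas phase, came out 4.1 kcal/mol too large.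

Stated for the paths themselves, the bromo-bearing carbon at carbon path is favoured over the bromo-bearing carbon at sulfur path, of the paths computed, and the barrier in electronic energy above the separated molecules at ωB97M-V/def2-TZVP//B3LYP-D3(BJ)/def2-SVP in the gas phase of the bromo-bearing carbon at carbon path lies 2.1 kcal/mol below that of the bromo-bearing carbon at sulfur path.

Next comes the transition state of each path. By bond order is meant the Wiberg bond order in the IAO basis, at B3LYP-D3(BJ)/def2-SVP. The two new bonds of each path can now be followed. C2-C7 has covered 17% of the way to its product bond order at the transition state of the bromo-bearing carbon at carbon path, and S9-C8 has covered 19% of the way to its product bond order. At the transition state of the bromo-bearing carbon at carbon path, S9-C8 and C2-C7 are about equally far along.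

Turning to the other pairing, C2-C8 has covered 16% of the way to its product bond order at the transition state of the bromo-bearing carbon at sulfur path, and S9-C7 has covered 21% of the way to its product bond order. At the transition state of the bromo-bearing carbon at sulfur path, S9-C7 and C2-C8 are about equally far along.

Set side by side, the mean share of their change in bond order that the two forming bonds have made at the transition state of the bromo-bearing carbon at sulfur path, 18%, and that at the transition state of the bromo-bearing carbon at carbon path, 18%, are about the same. As to the position on the path, the transition state is early in both paths. In the balance between the two forming bonds, the synchronicity at the transition state of the bromo-bearing carbon at carbon path, 0.94, is larger than that at the transition state of the bromo-bearing carbon at sulfur path, 0.87.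

For the two products, the reaction energy in electronic energy between the separate, relaxed molecules of the two sides at ωB97M-V/def2-TZVP//B3LYP-D3(BJ)/def2-SVP in the gas phase on the bromo-bearing carbon at sulfur path, -87.5 kcal/mol, is higher than that on the bromo-bearing carbon at carbon path, -89.3 kcal/mol. One more pair of barriers belongs to the answer: the barrier in electronic energy above the separated molecules at B3LYP-D3(BJ)/def2-SVP in the gas phase on the bromo-bearing carbon at sulfur path, 11.0 kcal/mol, is higher than that on the bromo-bearing carbon at carbon path, 8.9 kcal/mol.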